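The ring of atoms in which the bonds change is put together from two molecules: `C[Si](C)(C)[N:7]=[N+:1]=[N-:2].CC(=O)[C:8]#[CH:9]>>CC(=O)[c:8]1[n:2][n:1][n:7]([Si](C)(C)C)[cH:9]1`. The step drawn here, read from left to right, is a 1,3-dipolar cycloaddition of an azide to an alkyne. On the left stands trimethylsilyl azide, `C[Si](C)(C)[N:7]=[N+:1]=[N-:2]`, an unbranched chain of three nitrogens running N7, N1, N2. N1 carries a formal positive charge and N2 a formal negative one, and the trimethylsilyl group sits on N7 through its silicon. Beside it stands a small ketone with a terminal alkyne, `[CH:9]#[C:8]C(C)=O`, its carbon-carbon triple bond being C8-C9. An acetyl group sits on C8 and a hydrogen on C9. On the right stands a single molecule, `CC(=O)[c:8]1[cH:9][n:7]([Si](C)(C)C)[n:1][n:2]1`, a triazole whose ring of five atoms takes three nitrogens from the azide and two carbons from the alkyne. Two bonds form. N7-C9 forms, joining the silylated nitrogen to the carbon that carries the hydrogen. N2-C8 forms, joining the other end of the azide chain to the carbon that carries the acetyl group. Nothing breaks outright as drawn. N7-N1 drops to a single bond in the drawing, and C9-C8 drops to a double bond. The formal charges on N1 and N2 are gone from the product as drawn. The class is one in which two molecules become one; both reaction energies are taken between the separate, relaxed molecules of the two sides, the reactant side's energy being taken off the product side's; energies, geometries and harmonic frequencies alike come from B3LYP-D3(BJ)/def2-SVP, gas phase. For this step the calculation gives a reaction energy of -74.4 kcal/mol in electronic energy and of -69.8 kcal/mol with zero-point energy: its correction is +4.6 kcal/mol. Zero-point energy is what vibrations hold even at absolute zero; one molecule made from two has more vibrations than the two had together. Whatever the class, over 22,029 computed steps in which two molecules become one, the largest with 28 non-hydrogen atoms, the correction has a median of +4.5 kcal/mol, and four in five lie between +3.4 kcal/mol and +5.6 kcal/mol; for a similar step of a class not counted here: add 4.5 kcal/mol to its electronic reaction energy; margin 1.1 kcal/mol. That count is mostly of cycloadditions, though, and a whole class of any kind can lie outside its margin. Within the class, over 427 counted steps, the correction has its median at +4.9 kcal/mol; +4.3 kcal/mol to +5.3 kcal/mol holds four of five; the step told here stands inside that range. With the class known, add 4.9 kcal/mol to a further step's electronic reaction energy to get the one with zero-point energy, with a margin of 0.6 kcal/mol, as far as that range reaches from the median; the two margins come from how far the corrections scatter; the error of the level itself is in neither. For this step the count of molecules alone leads to -69.9 kcal/mol, the calculation to -69.8 kcal/mol: a gap of 0.1 kcal/mol, inside the count's margin of 1.1 kcal/mol. With the class known, -74.4 kcal/mol plus 4.9 kcal/mol comes to -69.5 kcal/mol, which leaves 0.3 kcal/mol to the computed -69.8 kcal/mol, inside the class's margin of 0.6 kcal/mol; here the coarser rule comes nearer.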